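`C[Si](C)(C)C[C:7]1=[C:6](Cl)[C:8](=[O:9])[C:4](=[O:10])[N:2]1C>>C[Si](C)(C)C/[C:7](=[N:2]\C)[C:6](Cl)=[C:8]=[O:9].[C-:4]#[O+:10]`

`C[N:2]1[C:4](=[O:10])[C:8](=O)[C:6](Cl)=[C:7]1c1c(F)c(F)c(F)c(F)c1F>>C/[N:2]=[C:7](\c1c(F)c(F)c(F)c(F)c1F)[C:6](Cl)=[C:8]=O.[C-:4]#[O+:10]`

The pair shown is made of two reactions of a single class: from left to right as drawn, a loss of carbon monoxide from a pyrrole-2,3-dione to an imidoylketene each time.

The (trimethylsilyl)methyl member and the pentafluorophenyl member have the same labelled ring atoms in the same places, and the same bonds change in each. Each left-hand side is one molecule built on a five-membered ring whose nitrogen bears a methyl group. The ring runs N2, C4, C8, C6, C7 and back to N2; C4 carries the carbonyl oxygen O10, C8 carries a second carbonyl oxygen, C6 carries chlorine, and C6 and C7 are joined by a double bond. Each right-hand side is two molecules: carbon monoxide, made of C4 and O10, and an open chain running from N2 through C7 and C6 to C8.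

Two bonds break, N2-C4 and C4-C8, and the ring is gone with them. C4-O10 is drawn as a triple bond on the right-hand side. N2-C7 rises to a double bond. C8-C6 rises to a double bond, which completes the ketene unit. C6-C7 drops to a single bond.

The changed group stands on C7, an atom whose bonds change. In the (trimethylsilyl)methyl member a methylene carbon joins C7 and carries the trimethylsilyl group; in the pentafluorophenyl member the pentafluorophenyl group joins C7 through a ring carbon. On the left-hand side C7 is a ring atom bonded to N2 and C6; on the right-hand side it is a chain atom bonded to the same two. Of the two bonds that break, N2-C4 ends on N2, the neighbour of C7, and C4-C8 lies beyond C6.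

The reaction energies compared are electronic ones, from the single level B3LYP-D3(BJ)/def2-SVP; the structures of reactants and products were optimised once, in the gas phase, and both media use them; two reaction energies within 1.0 kcal/mol of each other are too close to call; otherwise the more negative one is named as the lower; a reaction energy is, for both members, the difference between the separate, relaxed molecules of the two sides, left-hand side subtracted from right-hand side.

For the reaction energy in the gas phase the calculation returns 48.2 kcal/mol for the (trimethylsilyl)methyl member and 43.8 kcal/mol for the pentafluorophenyl member; the difference comes to 4.4 kcal/mol, and the lower value belongs to the pentafluorophenyl member.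

In a conductor-like polarizable continuum model of acetonitrile the reaction energy of the (trimethylsilyl)methyl member is 54.4 kcal/mol and that of the pentafluorophenyl member 48.3 kcal/mol: the pentafluorophenyl member is lower in reaction energy by 6.1 kcal/mol.

Subtracting the (trimethylsilyl)methyl member's reaction energy from the pentafluorophenyl member's gives the energy of a formal exchange: the pentafluorophenyl member's reaction forwards, the (trimethylsilyl)methyl member's backwards.

On going from the gas phase to the conductor-like model of acetonitrile the reaction energy of the (trimethylsilyl)methyl member shifts by +6.2 kcal/mol, the one of the pentafluorophenyl member by +4.5 kcal/mol; with its sign, the difference is -4.4 kcal/mol before and -6.1 kcal/mol after the change, 1.7 kcal/mol apart.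

In this class, where 202 pairs of 139 reactions are counted, one reaction energy shifts by 4.5 kcal/mol and a pair's difference by 0.7 kcal/mol (median sizes); in eight pairs out of ten the difference changes by 1.6 kcal/mol at most; ranking is possible in the gas phase for 150 pairs: in the conductor-like model of acetonitrile the ranking comes out the same in 135, opposite in none, too close to call in 15; this pair is part of that count.

If the pair is a new one of this class, take the difference as it stands in the gas phase and use that value in the conductor-like model of acetonitrile: eight pairs out of ten stay within 1.6 kcal/mol; of the 150 ranked pairs the ranking survives in 135; the 0.7 kcal/mol of a difference compares with 4.5 kcal/mol for a reaction energy on its own: at least double; the counts compare one setting with the other and give no verdict on the continuum model.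

In this pair the difference changes by 1.7 kcal/mol, outside the rule's 1.6 kcal/mol; the ranking is the same both times: the pentafluorophenyl member lies lower in the gas phase and in the conductor-like model of acetonitrile.

How often such an estimate holds was counted on some computed cases of the class; for further cases it may hold less often.

With the geometries unchanged, a better level, ωB97M-V/def2-TZVP, gives gas-phase reaction energies of +38.7 kcal/mol for the (trimethylsilyl)methyl member and +33.5 kcal/mol for the pentafluorophenyl member.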